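Note to self on this one. The forecaster could see the drawn structures, the bonds that change, the level and the medium, and it could see no number from the calculation.

The reaction as drawn: `n1c2n(c(C)nc(c2Cc2ccc(-c3c(-c4nn[nH]n4)cccc3)cc2)C2CC2)nc1[O-:6].C[CH2:5][Br:3]>>c1ccc(-c2ccc(Cc3c4n(nc(n4)[O:6][CH2:5]C)c(C)nc3C3CC3)cc2)c(c1)-c1nn[nH]n1.[Br-:3]`. The step is a halide displacement at carbon by an aryloxide.

In the substrate, O6 carries the formal negative charge. C5 is the methylene carbon of the bromoethane and carries Br3. O6-C5 forms and C5-Br3 breaks, and bromide leaves as the second product.

The forecaster pictured a backside attack of O6 on C5 in one step. It reasoned that the charge on O6 was spread into the fused rings. The forecaster thought this would make the oxygen a weakened nucleophile, and it argued that O6 would have to pull charge back out of the ring as the new bond formed. The forecaster assumed that the two partners would be bound to each other beforehand, and it reasoned that a barrier counted from that bound pair would be raised. The forecaster concluded that the barrier should exceed that of a bare alkoxide. It reasoned that a weak nucleophile and a small driving force would give a somewhat late transition state. From that, one would expect C5-Br3 to be stretched beyond its normal length, and one would expect O6-C5 to be long beside the ether bond of the product.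

Now the calculation. Both energies and geometries were obtained with OrbMol v2 (a neural network potential). Gas-phase free energy (298 K and 1 atm, low modes treated after Grimme) is meant, measured from the partners' complex, unless said otherwise.

How high is the step? The calculation shows a barrier that comes to 22.0 kcal/mol. The blind forecast of 18.0 kcal/mol for the barrier lay 4.0 kcal/mol too low. The barrier rests on a single starting conformer.

Next, the shape of the saddle point. The three reacting atoms show an angle O6-C5-Br3 of 165° at the saddle. GFN2-xTB gave both the charges and the Wiberg bond orders. The two changing bonds stand at O6-C5 with a bond order of 0.39 in the transition state and C5-Br3 with a bond order of 0.44. On the partners, the substrate has given up charge at the saddle point, and the bromoethane has taken up charge at the saddle point.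

Now the distances. For the breaking bond, the bromoethane has C5-Br3 measuring 1.98 Å at the reactant end of the path, and the saddle point shows C5-Br3 measuring 2.57 Å at the saddle. The guess of 2.35 Å for C5-Br3 lay 0.22 Å too short.

For the forming bond, the product has O6-C5 at 1.48 Å at the product end of the path, and the saddle point shows O6-C5 of length 1.94 Å in the transition structure. The forecast of 2.00 Å for O6-C5 was 0.06 Å too long. The potential imitates ωB97M-V/def2-TZVPD.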